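Both reactions start from one diazo compound, `Clc1ccc([CH:2]=[N+:1]=[N-:7])cc1`, whose carbon C2 bears a chlorophenyl ring and a hydrogen and is bonded to N1, with N7 at the end of the chain. Its partner is a terminal alkyne. In `FC(F)[C:8]#[CH:6]` the carbon C8 bears the difluoromethyl group and C6 bears a hydrogen. In `c1coc([C:8]#[CH:6])n1` the same carbon C8 bears the oxazol-2-yl group, and everything else stays as it was. The one change sits on C8, an atom that takes on a new bond.

As drawn, the reactions are `Clc1ccc([CH:2]=[N+:1]=[N-:7])cc1.FC(F)[C:8]#[CH:6]>>FC(F)[C:8]1=[CH:6][C@@H:2](c2ccc(Cl)cc2)[N:1]=[N:7]1` and `Clc1ccc([CH:2]=[N+:1]=[N-:7])cc1.c1coc([C:8]#[CH:6])n1>>Clc1ccc([C@@H:2]2[N:1]=[N:7][C:8](c3ncco3)=[CH:6]2)cc1`. C2-C6 and N7-C8 are the two new bonds, and they close a ring of five atoms. C2-N1 drops to a single bond, and C6-C8 ends up as the double bond of the ring.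

What should the group on C8 do? The forecaster reasoned that C2 would attack C6 and that negative charge would gather on C8. It expected the difluoromethyl group to act inductively alone. The forecaster argued that the oxazol-2-yl ring would lower the alkyne's empty orbital further through conjugation, and that the ring nitrogen would take up some of that charge. The forecaster concluded that the oxazol-2-yl member would have the lower barrier, and it guessed a size for the gap as well.

Here the level is ωB97M-V/def2-TZVP//B3LYP-D3(BJ)/def2-SVP in the gas phase, energies are told in electronic energy and a barrier is measured from the separated molecules, save where something else is named. The blind forecast that the oxazol-2-yl member would have the lower barrier does not hold: the barrier in electronic energy above the separated molecules at ωB97M-V/def2-TZVP//B3LYP-D3(BJ)/def2-SVP in the gas phase for the oxazol-2-yl member, 14.2 kcal/mol, is higher than that for the difluoromethyl member, 12.7 kcal/mol. As for the size of the gap, the blind forecast of 2.0 kcal/mol for the gap by which the oxazol-2-yl member would lie below the other, both barriers taken in electronic energy above the separated molecules at ωB97M-V/def2-TZVP//B3LYP-D3(BJ)/def2-SVP in the gas phase, came out 3.5 kcal/mol too large.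

What does the swap on C8 do to the barrier? With the group on C8 as the one change, the barrier in electronic energy above the separated molecules at ωB97M-V/def2-TZVP//B3LYP-D3(BJ)/def2-SVP in the gas phase of the difluoromethyl member lies 1.5 kcal/mol below that of the oxazol-2-yl member. For a second look at the two barriers, the barrier in electronic energy above the separated molecules at B3LYP-D3(BJ)/def2-SVP in the gas phase for the oxazol-2-yl member, 11.2 kcal/mol, is higher than that for the difluoromethyl member, 9.7 kcal/mol.

Next come the saddle points, one for each member. The group stands on C8. The bond to ask about is N7-C8, the new bond at that carbon. N7-C8 at the transition state of the difluoromethyl member, 2.32 Å, is shorter than that bond at the transition state of the oxazol-2-yl member, 2.42 Å. How does the new bond at the other alkyne carbon look? C2-C6 at the transition state of the difluoromethyl member, 2.22 Å, is longer than that bond at the transition state of the oxazol-2-yl member, 2.15 Å.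

What of the charges and the progress of the step? The charges are IAO charges and the bond orders are of Wiberg's kind, in the IAO basis, at B3LYP-D3(BJ)/def2-SVP. The transition state is early in both members. On C8, which carries the group, the charge on C8 at the transition state of the difluoromethyl member, -0.11 e, is more negative than that at the transition state of the oxazol-2-yl member, -0.08 e. The two members are about the same in the charge on C2, the charge on N7 and the charge on C6, all at the transition state.

Where does the step end, once the ring has closed? The reaction energy in electronic energy between the separate, relaxed molecules of the two sides at ωB97M-V/def2-TZVP//B3LYP-D3(BJ)/def2-SVP in the gas phase for the oxazol-2-yl member, -55.4 kcal/mol, and that for the difluoromethyl member, -56.2 kcal/mol, are about the same.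

And how does the N7-C8 distance at the transition state stand beside the barrier?

In this pair the lower barrier in electronic energy above the separated molecules at ωB97M-V/def2-TZVP//B3LYP-D3(BJ)/def2-SVP in the gas phase goes with the shorter N7-C8 distance at the transition state.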